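`CC[C:5]#[N+:6][CH2-:7].c1cncc([C:9]#[CH:1])c1>>CC[C:5]1=[N:6][CH2:7][CH:1]=[C:9]1c1cccnc1`

`CC[C:5]#[N+:6][CH2-:7].c1ccc([C:9]#[CH:1])nc1>>CC[C:5]1=[N:6][CH2:7][CH:1]=[C:9]1c1ccccn1`

Taken from left to right as drawn, the one reaction is a 1,3-dipolar cycloaddition of a nitrile ylide to an alkyne and so is the other.

The single change between the two structures is where the pyridine ring carries its nitrogen relative to the ring carbon bonded to C9. The left-hand side of each reaction holds two molecules. One, common to both members, is the nitrile ylide: an ethyl group on C5, a carbon-nitrogen triple bond from C5 to N6, and a methylene end C7 on N6, with a formal positive charge on N6 and a formal negative charge on C7. The other is the terminal alkyne, with hydrogen on C1 and the pyridyl group on C9. The right-hand side is one molecule, with a five-membered ring of C5, N6, C7, C1 and C9. Its new bonds, in both members, are C5-C9 and C7-C1. No pair of atoms loses its bond outright: the carbon-nitrogen triple bond and the triple bond C9-C1 each stand as a double bond on the right, and the formal charges are gone. On both sides the pyridyl group sits directly on C9, an atom whose bonds change; its ring nitrogen lies further off, two bonds from C9 in the 2-pyridyl member and three bonds from C9 in the 3-pyridyl member.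

Neither the kind of energy nor the medium changes: each number is an electronic reaction energy in the gas phase; the same structures, those optimised at B3LYP-D3(BJ)/def2-SVP, are used at both levels; a difference of 1.0 kcal/mol or less is too close to call; above that, the lower reaction energy is the more negative or less positive one; either member's reaction energy is a difference between the separate, relaxed molecules of the two sides: right-hand side less left-hand side.

The 3-pyridyl member's reaction energy at M06-2X/def2-TZVP amounts to -91.2 kcal/mol, the 2-pyridyl member's to -94.2 kcal/mol; the difference comes to 3.0 kcal/mol, and the lower value belongs to the 2-pyridyl member.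

Taken at ωB97M-V/def2-TZVP, the reaction energy is -96.2 kcal/mol in the 3-pyridyl member's case and -98.9 kcal/mol in the 2-pyridyl member's: the 2-pyridyl member is lower in reaction energy by 2.7 kcal/mol.

The difference, the 2-pyridyl member's reaction energy less the 3-pyridyl member's, is itself a reaction energy: that of a formal exchange, the 2-pyridyl member's reaction run forwards and the 3-pyridyl member's run backwards.

From M06-2X/def2-TZVP to ωB97M-V/def2-TZVP, -5.0 kcal/mol is the shift of the 3-pyridyl member's reaction energy and -4.7 kcal/mol that of the 2-pyridyl member's; that takes the difference from -3.0 kcal/mol to -2.7 kcal/mol: a change of 0.3 kcal/mol.

For 175 pairs from 187 reactions of the class, one reaction energy shifts by 4.8 kcal/mol and a pair's difference by 0.3 kcal/mol (median sizes); in eight pairs out of ten the difference changes by 0.5 kcal/mol at most; 96 pairs can be ranked at M06-2X/def2-TZVP, and at ωB97M-V/def2-TZVP the ranking is unchanged in 85, reversed in none and lost, as too close, in 11; this pair was itself counted.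

If the pair is a new one of this class, estimate the difference at ωB97M-V/def2-TZVP by the one at M06-2X/def2-TZVP; eight times out of ten the two lie within 0.5 kcal/mol; of the 96 ranked pairs the ranking survives in 85; one reaction energy alone shifts by 4.8 kcal/mol in the median, at least double the 0.3 kcal/mol of a difference; agreement between the two settings is counted; the accuracy of either level is a separate matter.

This pair's own difference changes by 0.3 kcal/mol between the two settings, within the rule's 0.5 kcal/mol; and the 2-pyridyl member keeps the lower reaction energy from M06-2X/def2-TZVP to ωB97M-V/def2-TZVP.

How often such an estimate holds was counted on some computed cases of the class; for further cases it may hold less often.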